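`[CH:7]#[N+:1][S-:8].FC(F)(F)/[N:6]=[CH:3]/c1ccccc1`

What does replacing the hydrogen on C7 with a cyanomethyl group do to the ring-forming step of these two partners?

The single change between the two structures is the group on C7: hydrogen in `C#[N+][S-]`, a cyanomethyl group in `N#CCC#[N+][S-]`. Each of these meets the same partner, `FC(F)(F)/N=C/c1ccccc1`. Drawn with labels, the cyanomethyl member runs `N#CC[C:7]#[N+:1][S-:8].FC(F)(F)/[N:6]=[CH:3]/c1ccccc1>>N#CC[C:7]1=[N:1][S:8][C@H:3](c2ccccc2)[N:6]1C(F)(F)F`, and the hydrogen member runs `[CH:7]#[N+:1][S-:8].FC(F)(F)/[N:6]=[CH:3]/c1ccccc1>>FC(F)(F)[N:6]1[CH:7]=[N:1][S:8][C@H:3]1c1ccccc1`.

Reading the drawings, the varied group stands directly on a reacting atom, one that takes on a new bond. C7-N6 forms at this carbon, S8-C3 forms at the other end of the partners, C7-N1 drops from a triple to a double bond, and N6-C3 drops to a single bond. Several questions are open. How high is the barrier with each group on C7? At the transition state, how far has C7-N6 come, and how far S8-C3? What charge does C7 carry there? Where does each step end?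

The barrier comes at the start of the answer. Unless something else is named, an energy here is an electronic energy at ωB97M-V/def2-TZVP on geometries from B3LYP-D3(BJ)/def2-SVP in the gas phase, and a barrier is counted from the separated molecules. In the calculation, from the hydrogen member to the cyanomethyl member the barrier in electronic energy above the separated molecules at ωB97M-V/def2-TZVP//B3LYP-D3(BJ)/def2-SVP in the gas phase goes down by 4.6 kcal/mol, from 5.1 kcal/mol to 0.5 kcal/mol.

Now to each member's transition state, beginning with the new bond at the varied carbon and then taking its partner bond at S8. The charges are IAO charges and the bond orders are of Wiberg's kind, in the IAO basis, at B3LYP-D3(BJ)/def2-SVP. With hydrogen on C7, C7-N6 and S8-C3 are about equally far along at the transition state of the hydrogen member. With the cyanomethyl group on C7, C7-N6 and S8-C3 are about equally far along at the transition state of the cyanomethyl member. As for the place of these saddle points on the path, the transition state is early in both members. Across the other measures of the two structures, the two members are about the same in the share of its change in bond order that C7-N6 has made, the share of its change in bond order that S8-C3 has made, the charge on S8, the charge on N6 and the charge on C3, all at the transition state.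

C7 carries the varied group, and its charge is the next thing to read. The charge on C7 at the transition state of the cyanomethyl member, 0.16 e, is more positive than that at the transition state of the hydrogen member, 0.01 e.

The step ends in the ring compounds `N#CC[C:7]1=[N:1][S:8][C@H:3](c2ccccc2)[N:6]1C(F)(F)F` and `FC(F)(F)[N:6]1[CH:7]=[N:1][S:8][C@H:3]1c1ccccc1`, each with C7-N6 and S8-C3 in place. For these two ring closures, the reaction energy in electronic energy between the separate, relaxed molecules of the two sides at ωB97M-V/def2-TZVP//B3LYP-D3(BJ)/def2-SVP in the gas phase for the hydrogen member, -44.3 kcal/mol, is higher than that for the cyanomethyl member, -46.6 kcal/mol.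

A further look at the two barriers comes from the geometry calculation itself, where the barrier in electronic energy above the separated molecules at B3LYP-D3(BJ)/def2-SVP in the gas phase for the cyanomethyl member, -4.9 kcal/mol, is lower than that for the hydrogen member, 0.4 kcal/mol.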